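How high is the barrier for this ring opening, and which number do we mean when we say "the barrier"?

Good question, and we start with the drawing: `CC(C)[C@@H:7]1[C:2](=O)[CH:5]=[C:8]1Cl>>CC(C)/[CH:7]=[C:8](/Cl)[CH:5]=[C:2]=O`. The drawn reactant has a four-membered ring. C7 carries the isopropyl group and one hydrogen, C8 carries the chlorine, C5 carries one hydrogen, and C2 is the carbonyl carbon. As drawn, from left to right, this step is an electrocyclic ring opening of a cyclobutenone to a vinylketene. Reading the two sides against each other, C2-C7 breaks, C2-C5 rises to a double bond, C8-C7 rises to a double bond, and C5-C8 drops to a single bond.

From these structures alone, one would weigh what the opening gains against what it pays. The forecaster mistakenly expected the isopropyl group to turn outward, and thought that motion should keep the barrier from being raised; the drawn product has the group cis to C5, so it turns inward. The forecaster reasoned that the opening should relieve the tension of the small ring. It thought a ketene a less stable carbonyl type than a ketone, so the two effects should roughly cancel. The forecaster concluded that the step should be slightly uphill in electronic energy.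

Before any energy, we need one convention: unless something else is named, an energy here is an electronic energy at ωB97M-V/def2-TZVP on geometries from B3LYP-D3(BJ)/def2-SVP in the gas phase, and a barrier is counted from the reactant at its lowest located minimum. The first answer to your question is that the opening faces a 30.3 kcal/mol barrier in electronic energy above the reactant at its lowest located minimum at ωB97M-V/def2-TZVP//B3LYP-D3(BJ)/def2-SVP in the gas phase. As for the height of that climb, the blind forecast of 28.0 kcal/mol for the barrier in electronic energy above the reactant at its lowest located minimum at ωB97M-V/def2-TZVP//B3LYP-D3(BJ)/def2-SVP in the gas phase came out 2.3 kcal/mol too low.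

Now we walk through the other kinds of energy. Zero-point energy is the vibrational energy that a molecule keeps even in its lowest state. With that term included, the ring opening has a 28.5 kcal/mol barrier in electronic energy with zero-point energy above the reactant at its lowest located minimum at ωB97M-V/def2-TZVP//B3LYP-D3(BJ)/def2-SVP in the gas phase. Enthalpy comes next, and there the calculation has a 28.6 kcal/mol barrier in enthalpy above the reactant at its lowest located minimum at ωB97M-V/def2-TZVP//B3LYP-D3(BJ)/def2-SVP in the gas phase. The harmonic form of the free energy brings a 28.4 kcal/mol barrier in free energy (harmonic, 1 atm) above the reactant at its lowest located minimum at ωB97M-V/def2-TZVP//B3LYP-D3(BJ)/def2-SVP in the gas phase. For the low modes, the treatment after Grimme brings a 28.4 kcal/mol barrier in free energy (low modes after Grimme, 1 atm) above the reactant at its lowest located minimum at ωB97M-V/def2-TZVP//B3LYP-D3(BJ)/def2-SVP in the gas phase. The last thing to vary is the standard state. There the harmonic form brings a 28.4 kcal/mol barrier in free energy (harmonic, 1 M) above the reactant at its lowest located minimum at ωB97M-V/def2-TZVP//B3LYP-D3(BJ)/def2-SVP in the gas phase, and the treatment after Grimme brings a 28.4 kcal/mol barrier in free energy (low modes after Grimme, 1 M) above the reactant at its lowest located minimum at ωB97M-V/def2-TZVP//B3LYP-D3(BJ)/def2-SVP in the gas phase.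

Your question also touches the starting point of the count. Everything so far starts from the reactant at its lowest located minimum. The minimum at the reactant end of the path is a starting point of its own. Back in electronic energy, the count from that minimum gives a 29.8 kcal/mol barrier in electronic energy above the minimum at the reactant end of the path at ωB97M-V/def2-TZVP//B3LYP-D3(BJ)/def2-SVP in the gas phase.

Finally, where does the opening lead? It comes with a 0.6 kcal/mol reaction energy in electronic energy between the minima at the two ends of the path at ωB97M-V/def2-TZVP//B3LYP-D3(BJ)/def2-SVP in the gas phase. It also comes with a 0.0 kcal/mol reaction energy in electronic energy between the separate, relaxed molecules of the two sides at ωB97M-V/def2-TZVP//B3LYP-D3(BJ)/def2-SVP in the gas phase. The path also has a -0.3 kcal/mol reaction energy in electronic energy between the minima at the two ends of the path at B3LYP-D3(BJ)/def2-SVP in the gas phase. The blind forecast of 4.0 kcal/mol for the reaction energy in electronic energy between the separate, relaxed molecules of the two sides at ωB97M-V/def2-TZVP//B3LYP-D3(BJ)/def2-SVP in the gas phase came out 4.0 kcal/mol too high.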